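Two paths set out from the same ring skeleton, and they differ in the shape of the transition state, endo or exo, with the same bonds changing on each. Let us put the ring on the board: `O=[S@@:3]1[CH2:7][C:4](c2ccccc2F)=[CH:9][CH2:8][O:2]1`. Reading round it, S3 carries a second oxygen by a double bond and is bonded to O2 and to C7. C7 is a methylene joined to C4, and C4 bears the ortho-fluorophenyl group and a double bond to C9. C9 is joined to the methylene C8, and C8 is bonded to O2. That makes a ring of six atoms.

The endo path is drawn `O=[S@@:3]1[CH2:7][C:4](c2ccccc2F)=[CH:9][CH2:8][O:2]1>>O=[S:3]=[O:2].Fc1ccccc1[C:4](=[CH2:7])[CH:9]=[CH2:8]`, and the exo path is drawn `O=[S@:3]1[CH2:7][C:4](c2ccccc2F)=[CH:9][CH2:8][O:2]1>>O=[S:3]=[O:2].Fc1ccccc1[C:4](=[CH2:7])[CH:9]=[CH2:8]`. The two starting rings are drawn as mirror images, but either enantiomer can take either path. On both paths C7-S3 and C8-O2 break. Cut those two on the board and the ring comes apart into two fragments: S3 and O2 leave with the other oxygen, and C7, C4, C9 and C8 stay on as a chain of four carbons with the aryl group on C4. In that chain C7-C4 rises to a double bond, C9-C8 rises to a double bond and C4-C9 drops to a single bond, while O2-S3 rises to a double bond. The two fragments are sulfur dioxide, `O=S=O`, and the diene `C=CC(=C)c1ccccc1F`. At the transition state the reacting atoms form a ring of six atoms on both paths, called endo on one and exo on the other.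

We have three things to ask. Where does each transition state stand between ring and fragments? How far have the two breaking bonds come on each path, and do the charges on the four atoms at their ends differ between the paths? And how high is each barrier?

We turn to the two saddle points. Charges are IAO charges and bond orders are Wiberg bond orders in the IAO basis, at B3LYP-D3(BJ)/def2-SVP. On position, the transition state is central in both paths. Now the endo and exo saddle points side by side, at the two breaking bonds and at the atoms that carry them. The two paths are about the same in the share of its change in bond order that C7-S3 has made, the share of its change in bond order that C8-O2 has made, the charge on C7, the charge on C8, the charge on O2 and the charge on S3, all at the transition state.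

How high does each path stand above its ring? Energies are given in electronic energy at ωB97M-V/def2-TZVP//B3LYP-D3(BJ)/def2-SVP in the gas phase, unless something else is named, and a barrier is counted from the reactant at its lowest located minimum. For the two saddle points, going from the exo path to the endo path lowers the barrier in electronic energy above the reactant at its lowest located minimum at ωB97M-V/def2-TZVP//B3LYP-D3(BJ)/def2-SVP in the gas phase by 2.4 kcal/mol, from 26.6 kcal/mol to 24.2 kcal/mol. On this comparison, the endo path is favoured over the exo path, of the paths computed.

And the two fragments, once they stand apart from each other? The reaction energy in electronic energy between the separate, relaxed molecules of the two sides at ωB97M-V/def2-TZVP//B3LYP-D3(BJ)/def2-SVP in the gas phase on the exo path, 10.6 kcal/mol, and that on the endo path, 10.7 kcal/mol, are about the same. The small gap between them can only come from the conformers computed.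

We end with the two barriers again, at the level of the geometries themselves. The barrier in electronic energy above the reactant at its lowest located minimum at B3LYP-D3(BJ)/def2-SVP in the gas phase on the endo path, 19.8 kcal/mol, is lower than that on the exo path, 21.8 kcal/mol.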